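What does swapping the methyl group on the alkyne for a methoxymethyl group do to this ring closure?

Start with the drawing, here for the methyl member: `c1ccc([N-:1][N+:7]#[CH:3])cc1.C[C:8]#[CH:2]>>C[c:8]1[n:1](-c2ccccc2)[n:7][cH:3][cH:2]1`. In `[CH:3]#[N+:7][N-:1]c1ccccc1` a phenyl group sits on N1, N7 is the middle atom of the chain, and C3 bears only a hydrogen. In `[CH:2]#[C:8]C` the methyl group stands on C8, and C2 bears a hydrogen. Two bonds form, C3-C2 and N1-C8, and a ring of five atoms closes. C2-C8, drawn triple in the alkyne, ends up as a ring bond, and so does C3-N7, drawn triple in the dipole. The partner in the other member is `[CH:2]#[C:8]COC`, with a methoxymethyl group in the same place. C8 takes part in the new N1-C8 bond. The change therefore sits directly on a reacting atom, while the oxygen stands one carbon away from it.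

What could one foresee from these structures alone? The forecaster reasoned that both groups would act through induction, neither being conjugated with the triple bond. The forecaster reasoned that the ether oxygen would pull electrons from the alkyne and bring its empty orbital down. The forecaster argued that the filled orbital of the dipole would then meet that empty orbital across a smaller gap. The forecaster expected no penalty to offset this gain, since a single saturated carbon would stand on C8 in both members. The forecaster concluded that the methoxymethyl member would have the lower barrier; it judged that acting through one saturated carbon would limit the gap.

Here the level is ωB97M-V/def2-TZVP//B3LYP-D3(BJ)/def2-SVP in the gas phase, energies are told in electronic energy and a barrier is measured from the separated molecules, save where something else is named. The blind forecast that the methoxymethyl member would have the lower barrier holds: the barrier in electronic energy above the separated molecules at ωB97M-V/def2-TZVP//B3LYP-D3(BJ)/def2-SVP in the gas phase for the methoxymethyl member, 6.4 kcal/mol, is lower than that for the methyl member, 8.7 kcal/mol. On the size of the gap, the blind forecast of 1.2 kcal/mol for the gap by which the methoxymethyl member would lie below the other, both barriers taken in electronic energy above the separated molecules at ωB97M-V/def2-TZVP//B3LYP-D3(BJ)/def2-SVP in the gas phase, came out 1.1 kcal/mol too small, which counts as a hit. In the calculation, the barrier in electronic energy above the separated molecules at ωB97M-V/def2-TZVP//B3LYP-D3(BJ)/def2-SVP in the gas phase of the methoxymethyl member lies 2.3 kcal/mol below that of the methyl member.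

Now look at each transition state, beginning at C8, the atom that carries the changed group. Bond orders are Wiberg bond orders in the IAO basis and charges are IAO charges, at B3LYP-D3(BJ)/def2-SVP. At this atom, the charge on C8 at the transition state of the methyl member, 0.00 e, is more positive than that at the transition state of the methoxymethyl member, -0.03 e. Across the other reacting atoms and the two forming bonds, the two members are about the same in the mean share of their change in bond order that the two forming bonds have made, the charge on C3, the charge on N1, the charge on C2 and the synchronicity, all at the transition state. As for the position along the path, the transition state is early in both members.

The path ends at `Cc1ccnn1-c1ccccc1` for the methyl member and at `COCc1ccnn1-c1ccccc1` for the methoxymethyl member. For the step as a whole, the reaction energy in electronic energy between the separate, relaxed molecules of the two sides at ωB97M-V/def2-TZVP//B3LYP-D3(BJ)/def2-SVP in the gas phase for the methoxymethyl member, -112.1 kcal/mol, is lower than that for the methyl member, -108.7 kcal/mol.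

Now the two barriers again, with the method used for the geometries: the barrier in electronic energy above the separated molecules at B3LYP-D3(BJ)/def2-SVP in the gas phase for the methoxymethyl member, 2.9 kcal/mol, is lower than that for the methyl member, 5.0 kcal/mol.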